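`Cl/[CH:1]=[CH:4]/[CH:8]=[CH2:5].CO/[CH:2]=[CH:9]/C=O`

Notes to self on what "the barrier" means for this cycloaddition. The bonds change inside a ring of six reacting atoms: C1, C4, C8 and C5 from the diene `Cl/[CH:1]=[CH:4]/[CH:8]=[CH2:5]`, C2 and C9 from the alkene `CO/[CH:2]=[CH:9]/C=O`. C5-C9 forms and C1-C2 forms. C8-C4 rises to a double bond. C5-C8 drops to a single bond, C4-C1 drops to a single bond, and C9-C2 drops to a single bond. The product is `CO[C@H:2]1[C@H:1](Cl)[CH:4]=[CH:8][CH2:5][C@@H:9]1C=O`, a cyclohexene with the chlorine on C1, the methoxy group on C2 and the aldehyde group on C9. The saddle point is endo, with the diene s-cis.

Questions to keep apart. How high is the saddle point? Counted from where? At which level, on the same geometries? In which medium?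

Convention before any energy: the level is ωB97M-V/def2-TZVP//B3LYP-D3(BJ)/def2-SVP in the gas phase and the energies are given in electronic energy, unless something else is named; a barrier is counted from the separated molecules. With that zero, the calculation gives a 23.5 kcal/mol barrier in electronic energy above the separated molecules at ωB97M-V/def2-TZVP//B3LYP-D3(BJ)/def2-SVP in the gas phase.

Now the starting point of the count. The two partners can also meet in a complex, and that is a zero of its own. From there the same saddle point has a 23.8 kcal/mol barrier in electronic energy above the complex of the two partners at ωB97M-V/def2-TZVP//B3LYP-D3(BJ)/def2-SVP in the gas phase. How far apart do the two zeros lie at the level of the geometry itself? Here counted from the complex of the two partners the barrier in electronic energy at B3LYP-D3(BJ)/def2-SVP in the gas phase is 3.0 kcal/mol higher than counted from the separated molecules. The depth of the complex is no sharp number here: in a double-zeta basis close partners borrow each other's basis functions, and that lowers both the complex and the transition state by a few kcal/mol against the separated molecules.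

Next the level of theory, back on the separated molecules as zero. Nothing is reoptimised: with the saddle point and the minima on both sides kept as optimised at B3LYP-D3(BJ)/def2-SVP, the barrier in electronic energy above the separated molecules in the gas phase comes to 16.2 kcal/mol at B3LYP-D3(BJ)/def2-SVP, 17.0 kcal/mol at B3LYP-D3(BJ)/6-31G(d), 20.3 kcal/mol at M06-2X/6-311+G(d,p), 23.0 kcal/mol at M06-2X/def2-TZVP and 23.5 kcal/mol at ωB97M-V/def2-TZVP. The shifts against the geometry's own level go one by one. Changing only the basis set, going from B3LYP-D3(BJ)/def2-SVP to B3LYP-D3(BJ)/6-31G(d)//B3LYP-D3(BJ)/def2-SVP, in electronic energy in the gas phase, moves the barrier, counted from the separated molecules, by 0.8 kcal/mol, which counts as about the same. With the other functional, going from B3LYP-D3(BJ)/def2-SVP to M06-2X/6-311+G(d,p)//B3LYP-D3(BJ)/def2-SVP, in electronic energy in the gas phase, raises the barrier, counted from the separated molecules, by 4.1 kcal/mol. With its other basis, going from B3LYP-D3(BJ)/def2-SVP to M06-2X/def2-TZVP//B3LYP-D3(BJ)/def2-SVP, in electronic energy in the gas phase, raises the barrier, counted from the separated molecules, by 6.7 kcal/mol.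

Then the medium, four continuum models in turn. For toluene, going from the gas phase to a conductor-like polarizable continuum model of toluene at B3LYP-D3(BJ)/def2-SVP, in electronic energy, raises the barrier, counted from the separated molecules, by 1.3 kcal/mol. Its second model: going from the gas phase to the SMD (solvation model based on density) continuum model of toluene at B3LYP-D3(BJ)/def2-SVP, in electronic energy, raises the barrier, counted from the separated molecules, by 1.3 kcal/mol. For acetonitrile, going from the gas phase to a conductor-like polarizable continuum model of acetonitrile at B3LYP-D3(BJ)/def2-SVP, in electronic energy, raises the barrier, counted from the separated molecules, by 2.3 kcal/mol. And finally going from the gas phase to the SMD (solvation model based on density) continuum model of acetonitrile at B3LYP-D3(BJ)/def2-SVP, in electronic energy, raises the barrier, counted from the separated molecules, by 1.9 kcal/mol.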